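`CO[C@H:5]1[C:2](=O)[CH:7]=[C:3]1OC(C)(C)C`

A: Start with the substituents around the ring. C5 carries a methoxy group and one hydrogen. It is bonded to C2, the carbonyl carbon, and to C3, which carries a tert-butoxy group. C7 carries one hydrogen and stands between C2 and C3, double-bonded to C3. The ring as drawn has four atoms.

B: The two oxygen substituents stand on neighbouring ring atoms, then, and the carbonyl carbon is bonded to one of those atoms. What does the step do to that ring?

A: The step runs `CO[C@H:5]1[C:2](=O)[CH:7]=[C:3]1OC(C)(C)C>>CO/[CH:5]=[C:3](\OC(C)(C)C)[CH:7]=[C:2]=O`.

B: Read it off for me. Which ring bond is lost, and what happens to the others?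

A: C2-C5 breaks, which opens the ring. C3-C5 rises to a double bond, C2-C7 rises to a double bond as well, and C7-C3 drops to a single bond. C2 keeps its oxygen, now with double bonds on both sides. The methoxy group stays on C5 and the tert-butoxy group stays on C3.

A: As drawn, from left to right, this step is an electrocyclic ring opening of a cyclobutenone to a vinylketene.

B: Where do the geometries come from?

A: The saddle point and the minima on both sides were optimised at B3LYP-D3(BJ)/def2-SVP. Every other level is a single point on those geometries.

B: Two questions are open. How high is the barrier at the level of the geometries, and what does each single point give for the same structures?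

A: For all that comes, the level is B3LYP-D3(BJ)/def2-SVP in the gas phase and the energies are given in electronic energy, unless something else is named; a barrier is counted from the reactant at its lowest located minimum. The calculation finds a barrier of 23.5 kcal/mol in electronic energy above the reactant at its lowest located minimum at B3LYP-D3(BJ)/def2-SVP in the gas phase.

B: Take the single points one functional after another.

A: The first comes to a barrier of 26.1 kcal/mol in electronic energy above the reactant at its lowest located minimum at M06-2X/6-311+G(d,p)//B3LYP-D3(BJ)/def2-SVP in the gas phase. The second comes to a barrier of 24.3 kcal/mol in electronic energy above the reactant at its lowest located minimum at PBE0-D3(BJ)/def2-TZVP//B3LYP-D3(BJ)/def2-SVP in the gas phase. The third comes to a barrier of 26.8 kcal/mol in electronic energy above the reactant at its lowest located minimum at ωB97M-V/def2-TZVP//B3LYP-D3(BJ)/def2-SVP in the gas phase.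

B: Now the open chain against the ring. What separates the two sides of the step?

A: The optimised structures have a 5.3 kcal/mol reaction energy in electronic energy between the separate, relaxed molecules of the two sides at B3LYP-D3(BJ)/def2-SVP in the gas phase. Next comes a 6.3 kcal/mol reaction energy in electronic energy between the separate, relaxed molecules of the two sides at M06-2X/6-311+G(d,p)//B3LYP-D3(BJ)/def2-SVP in the gas phase. The second single point has a 9.2 kcal/mol reaction energy in electronic energy between the separate, relaxed molecules of the two sides at PBE0-D3(BJ)/def2-TZVP//B3LYP-D3(BJ)/def2-SVP in the gas phase. The third has a 7.8 kcal/mol reaction energy in electronic energy between the separate, relaxed molecules of the two sides at ωB97M-V/def2-TZVP//B3LYP-D3(BJ)/def2-SVP in the gas phase.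

B: Back to the saddle point, in the same order of levels. How far does each single point stand from the barrier of the geometries' own level?

A: Set against B3LYP-D3(BJ)/def2-SVP, M06-2X/6-311+G(d,p)//B3LYP-D3(BJ)/def2-SVP raises the barrier, counted from the reactant at its lowest located minimum, by 2.6 kcal/mol, both in electronic energy in the gas phase.

B: And the second?

A: Here, set against B3LYP-D3(BJ)/def2-SVP, PBE0-D3(BJ)/def2-TZVP//B3LYP-D3(BJ)/def2-SVP moves the barrier, counted from the reactant at its lowest located minimum, by 0.8 kcal/mol, which counts as about the same, both in electronic energy in the gas phase.

B: And the third?

A: For this one, set against B3LYP-D3(BJ)/def2-SVP, ωB97M-V/def2-TZVP//B3LYP-D3(BJ)/def2-SVP raises the barrier, counted from the reactant at its lowest located minimum, by 3.3 kcal/mol, both in electronic energy in the gas phase.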